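`O=c1o[cH:3][cH:2][cH:9][c:4]1C(F)(F)F.CS[C:6]#[CH:8]>>CS[C:6]1=[CH:8][C@H:3]2OC(=O)[C@:4]1(C(F)(F)F)[CH:9]=[CH:2]2`

`C[c:4]1c(=O)o[cH:3][cH:2][cH:9]1.CS[C:6]#[CH:8]>>CS[C:6]1=[CH:8][C@@H:3]2OC(=O)[C@@:4]1(C)[CH:9]=[CH:2]2`

As drawn, from left to right, either reaction is a Diels-Alder reaction of a 2-pyrone with an alkyne.

The single change between the two structures is the group on C4 of the pyrone: the trifluoromethyl member carries a trifluoromethyl group there, and the methyl member carries a methyl group. The pyrone is a six-membered ring of five carbons and one oxygen. The ring oxygen links the lactone carbonyl carbon to C3, the ring continues through C2 and C9 to C4, and C4 closes back onto the carbonyl carbon. The partner in both reactions is the same alkyne, with a methylthio group on C6 and a hydrogen on C8. Two bonds form: C4-C6 and C3-C8. No bond is drawn as breaking. C6-C8, a triple bond in the alkyne, is a double bond in the product. Within the former pyrone ring, C9-C2 rises to a double bond, while C4-C9 and C2-C3 are single bonds in the product. The group that differs sits directly on C4, a reacting atom that takes part in the new bond C4-C6. Each product is a bridged bicyclic lactone with C3 and C4 as bridgeheads, joined by three two-atom bridges: the ring oxygen and carbonyl carbon, C8 and C6, and C2 and C9.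

For either member a barrier is the height above the separated molecules; two barriers that lie 1.0 kcal/mol or less apart count as too close to call; both media are asked on one set of geometries, optimised in the gas phase; the barriers are told in electronic energy, all of them at B3LYP-D3(BJ)/def2-SVP. In the gas phase, the trifluoromethyl member has a barrier of 14.7 kcal/mol and the methyl member one of 15.2 kcal/mol; with 0.5 kcal/mol between the two, the barriers are too close to call. The trifluoromethyl member's barrier stands at 15.8 kcal/mol and the methyl member's at 17.0 kcal/mol in a conductor-like polarizable continuum model of acetonitrile, a gap of 1.2 kcal/mol with the trifluoromethyl member as the lower. Set against the gas phase, the conductor-like model of acetonitrile moves the trifluoromethyl member's barrier by +1.1 kcal/mol and the methyl member's by +1.8 kcal/mol; the methyl member's barrier less the trifluoromethyl member's makes a gap of +0.5 kcal/mol before the change and of +1.2 kcal/mol after, a move of 0.7 kcal/mol. Across 533 counted pairs of 315 reactions in this class, the median size of a barrier's move is 1.2 kcal/mol, that of a gap's move 0.5 kcal/mol; 0.9 kcal/mol or less holds for eight of ten gaps; the order that is called in the gas phase, in 344 pairs, stands in the conductor-like model of acetonitrile in 308, is turned round in none and is too close to call in 36; this pair is among those counted. Turning to a further pair of the class, the gap in the gas phase carries over to the conductor-like model of acetonitrile as it is, within 0.9 kcal/mol in eight cases of ten; a single barrier is another matter: its median move, 1.2 kcal/mol, is at least twice the gap's, 0.5 kcal/mol; none of these numbers says how accurate the continuum model is. This pair's gap moves by 0.7 kcal/mol, within the 0.9 kcal/mol that eight of ten keep; too close to call in the gas phase, the pair's order is called in the conductor-like model of acetonitrile: the trifluoromethyl member has the lower barrier.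

How often such an estimate holds was counted on some computed cases of the class; for further cases it may hold less often.

B3LYP-D3(BJ)/def2-SVP puts the gas-phase barriers too low: on the same geometries ωB97M-V/def2-TZVP gives 23.2 kcal/mol for the trifluoromethyl member and 23.1 kcal/mol for the methyl member.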